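`CC(=O)N(C)c1cccc(-[n:2]2[n:9][n:1][c:3](C)[n:4]2)c1`

Groups on the reacting atoms: C3 carries a methyl group, and N2 carries an aryl ring. That aryl ring has, meta to N2, an amide nitrogen bearing a methyl group and an acetyl group. N9, N1 and N4 carry no substituent at all, just their ring neighbours. The whole step as drawn: `CC(=O)N(C)c1cccc(-[n:2]2[n:9][n:1][c:3](C)[n:4]2)c1>>CC(=O)N(C)c1cccc([N-:2][N+:4]#[C:3]C)c1.[N:9]#[N:1]`.

As drawn, from left to right, this step is a loss of dinitrogen from a 2,5-disubstituted tetrazole to a nitrile imine.

Start with the reactant. Its five-membered ring holds four nitrogens and one carbon, and the walk round it goes N2, N9, N1, C3, N4 and back to N2. One way to draw it puts a double bond between N9 and N1 and another between C3 and N4, with the substituted nitrogen N2 joined by single bonds to N9 and N4.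

Two ring bonds break: C3-N1 and N2-N9. They are the two bonds flanking the N9-N1 pair, so that pair leaves the ring as one unit, `[N:9]#[N:1]`, with N9-N1 now drawn as a triple bond. What remains is an open chain of C3, N4 and N2, `C[C:3]#[N+:4][N-:2]c1cccc(N(C)C(C)=O)c1`. New in it are the triple bond C3-N4, a formal plus charge on N4 and a formal minus charge on N2. The methyl group stays on C3 and the aryl ring stays on N2. The amide nitrogen, with its methyl and acetyl groups, stands as drawn on both sides of the arrow, and one ring carbon lies between the carbon bearing it and the carbon bearing N2.

Both barriers are electronic energies in the gas phase, counted from the minimum at the reactant end of the path, on geometries from B3LYP-D3(BJ)/def2-SVP. 38.3 kcal/mol at B3LYP-D3(BJ)/def2-SVP, 45.8 kcal/mol at ωB97M-V/def2-TZVP: this step's barrier moves by +7.5 kcal/mol between the two. Eight of ten of the 40 steps of its class computed alike show a move between +7.2 kcal/mol and +7.8 kcal/mol, with a median of +7.5 kcal/mol: this step lies inside that span. Add the class's median to a barrier at B3LYP-D3(BJ)/def2-SVP: in eight of ten or more of these steps the sum lay within 0.3 kcal/mol of the barrier at ωB97M-V/def2-TZVP; on a next step of the class allow for as much. For this step the sum is 45.8 kcal/mol and the barrier at ωB97M-V/def2-TZVP 45.8 kcal/mol: 0.0 kcal/mol apart, within the allowance.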